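How high is the barrier of the step `Fc1ccc[c:5]([S@@+:1]([CH2-:3])[CH2:4][CH3:2])c1>>Fc1ccc[c:5]([S:1][CH3:3])c1.[CH2:4]=[CH2:2]`, and what does its transition state look like?

The forecaster thought that the carbanion carbon C3 would serve as an internal base. As drawn, from left to right, this step is an alpha',beta elimination of a free sulfonium ylide over five centres, the ylide carbon taking the beta hydrogen, giving an alkene and a sulfide. In the drawing S1 bears a formal positive charge and carries the fluorinated aryl ring, the negative carbon C3 and the ethyl chain, with C4 bound to sulfur and H2 on C2. The bond H2-C3 forms, H2-C2 breaks, C4-S1 breaks and C2-C4 rises to a double bond, leaving ethylene and a neutral sulfide.

The forecaster reasoned that a carbanion should be a very strong base toward a simple alkyl hydrogen. It expected the proton transfer itself to be an easy part of the step. The cost should come from bending the ethyl chain into the eclipsed geometry that the cyclic array demands. A further cost should come from loosening the carbon-sulfur bond at C4 with the new pi bond still unformed. It assumed that the collapse of the charge-separated ylide to two neutral molecules would supply a large driving force. The barrier would be set by these costs against that driving force. The forecaster inferred from that driving force a central transition state with the hydrogen about equally shared between C2 and C3. The old bond should be slightly shorter than the new one.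

For the energies, unless something else is named, an energy here is a free energy (low modes after Grimme, 1 atm) at ωB97M-V/def2-TZVP on geometries from B3LYP-D3(BJ)/def2-SVP in the gas phase and a barrier is counted from the reactant at its lowest located minimum. The calculation locates a saddle point with a single imaginary frequency of 444i cm-1, and the path runs in one stage. Of the stretching of the three forming and breaking bonds in the imaginary mode, H2-C3 makes up 75%. For the whole step the calculation gives a -39.4 kcal/mol reaction energy between the separate, relaxed molecules of the two sides, in free energy (low modes after Grimme, 1 atm) at ωB97M-V/def2-TZVP//B3LYP-D3(BJ)/def2-SVP in the gas phase. The climb to the saddle point comes out as a barrier of 18.7 kcal/mol above the reactant at its lowest located minimum, in free energy (low modes after Grimme, 1 atm) at ωB97M-V/def2-TZVP//B3LYP-D3(BJ)/def2-SVP in the gas phase. The blind forecast of 26.0 kcal/mol for the barrier in free energy (low modes after Grimme, 1 atm) above the reactant at its lowest located minimum at ωB97M-V/def2-TZVP//B3LYP-D3(BJ)/def2-SVP in the gas phase turned out 7.3 kcal/mol too high.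

The hydrogen transfer comes next. The product side carries an H2-C3 distance of 1.10 Å at the product end of the path, and the optimised saddle point has an H2-C3 distance of 1.74 Å at the transition state. The forecast of 1.44 Å for H2-C3 turned out 0.30 Å too short. On the bond that the hydrogen gives up, the reactant side has an H2-C2 distance of 1.10 Å at the reactant end of the path, and the saddle point has an H2-C2 distance of 1.21 Å at the transition state. The forecast of 1.33 Å for H2-C2 turned out 0.12 Å too long. The carbon-sulfur bond that breaks shows a C4-S1 distance of 1.86 Å at the reactant end of the path and then a C4-S1 distance of 2.30 Å at the transition state. The four atoms of the reacting chain define an angle H2-C2-C4-S1 of -3° at the transition state.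

What remains is how far each bond has come. For that question, the bond orders are of Wiberg's kind, in the IAO basis and the charges are IAO charges, at B3LYP-D3(BJ)/def2-SVP. The saddle point carries a bond order of 0.26 for H2-C3 at the transition state, a bond order of 0.70 for H2-C2 and a bond order of 0.44 for C4-S1. The two carbons of the coming ethylene share a bond order of 1.25 for C2-C4, and the link from sulfur to the ring shows a bond order of 1.00 for S1-C5. On the ylide carbon the calculation places -0.81 e on C3 at the reactant end of the path and -0.65 e on C3 at the transition state. Sulfur has 0.74 e on S1 at the reactant end of the path and 0.51 e on S1 at the transition state. H2-C3 stands at 26% of its change in bond order, and H2-C2 stands at 27% of its change in bond order. C4-S1 stands at 48% of its change in bond order. On average the three forming and breaking bonds stand at 34% of their change in bond order. The blind forecast that the transition state would be central does not hold: the transition state is early.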